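`c1ccc(C[C:3](=[CH2:7])/[CH:9]=[CH:2]\[CH:4]=[CH:10]/[CH3:8])cc1`

A benzyl group sits on C3, right beside the methylene end C7, and a methyl group closes the other end of the chain at C8, in `c1ccc(C[C:3](=[CH2:7])/[CH:9]=[CH:2]\[CH:4]=[CH:10]/[CH3:8])cc1>>c1ccc(C/[C:3]([CH3:7])=[CH:9]/[CH:2]=[CH:4]\[CH:10]=[CH2:8])cc1`. The step drawn here, read from left to right, is a [1,7]-sigmatropic hydrogen shift.

What lies between the two reacting end carbons? The chain runs C7, C3, C9, C2, C4, C10, C8, seven carbons in all. Three double bonds alternate with single bonds along it: C3-C7, C9-C2 and C4-C10. The last two are drawn cis. C3 bears the benzyl group and no hydrogen, while C9, C2, C4 and C10 each bear one hydrogen.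

Which bonds to hydrogen change? One of each kind. The H8-C8 bond breaks, taking one of the three hydrogens of the methyl group, and the H8-C7 bond forms at the methylene end. H8 is the one atom that changes its partner, and the carbon skeleton keeps every one of its connections.

What happens along the chain between C7 and C8? Each double bond gives way to its neighbouring single bond. C3-C7, C9-C2 and C4-C10 each drop to a single bond. C3-C9, C2-C4 and C8-C10 each rise to a double bond.

What do the reacting atoms bear in the product? C7 now has three hydrogens and is a methyl group on C3, which still holds the benzyl group. C8 now has two hydrogens and is a methylene end on C10. The new C2-C4 double bond is drawn cis, and on the new C3-C9 double bond the methyl group C7 stands cis to C2.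

In this class one molecule passes through the saddle point; level, geometries and harmonic frequencies: B3LYP-D3(BJ)/def2-SVP, gas phase; both barriers count from the reactant at its lowest located minimum. Zero-point energy is what a molecule's vibrations keep at absolute zero; a barrier takes in its change from starting point to saddle point. A correction of -2.5 kcal/mol leads from 19.2 kcal/mol in electronic energy to 16.7 kcal/mol with zero-point energy. In the 333 reactions counted for this class the median correction is -2.6 kcal/mol, four in five from -3.0 kcal/mol to -2.2 kcal/mol. Among these reactions a correction of -2.6 kcal/mol brought the electronic barrier to the one with zero-point energy, within a margin of 0.4 kcal/mol, in at least four cases in five. 19.2 kcal/mol less 2.6 kcal/mol leaves 16.6 kcal/mol; computed: 16.7 kcal/mol; the gap, 0.1 kcal/mol, lies inside the margin.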